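Start with what sits on the reacting atoms in `Cl/[CH:1]=[CH:9]/[CH:2]=[CH2:3].c1cncc(C[CH:7]=[O:5])c1>>Cl[C@H:1]1[CH:9]=[CH:2][CH2:3][O:5][C@H:7]1Cc1cccnc1`. C1 carries the chlorine, and C3 is a bare methylene end. C7 is the aldehyde carbon, double-bonded to O5 and tied to a methylene group that leads to the pyridine ring. What has to change? C1-C7 forms, C3-O5 forms, and a six-membered ring closes. C7-O5 drops to a single bond, C1-C9 and C2-C3 drop to single bonds, and C9-C2 rises to a double bond. As drawn, from left to right, this step is a hetero-Diels-Alder reaction of a diene with a heterodienophile.

How hard should that be? The forecaster reasoned that an unactivated aldehyde should be a poor partner in an uncatalysed addition. It reasoned that the strong carbon-oxygen double bond should put the barrier above that of an all-carbon case. The forecaster thought that the chlorine would do little to close the orbital gap with the aldehyde. And the energy released? The forecaster argued that trading two pi bonds for two sigma bonds should pay, but that the strong carbonyl pi bond should trim the gain. It reasoned that the lost conjugation of the diene should erode the gain as well.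

How high is the climb, then? To fix terms, here the level is ωB97M-V/def2-TZVP//B3LYP-D3(BJ)/def2-SVP in the gas phase, energies are told in electronic energy and a barrier is measured from the separated molecules, save where something else is named. The calculation gives a barrier of 23.1 kcal/mol at ωB97M-V/def2-TZVP//B3LYP-D3(BJ)/def2-SVP in the gas phase, in electronic energy, above the separated molecules. The blind forecast of 29.0 kcal/mol for the barrier in electronic energy above the separated molecules at ωB97M-V/def2-TZVP//B3LYP-D3(BJ)/def2-SVP in the gas phase came out 5.9 kcal/mol too high.

Is that the one barrier you should quote? The same saddle point carries other numbers. Take the zero-point energy: here you have a barrier of 25.7 kcal/mol at ωB97M-V/def2-TZVP//B3LYP-D3(BJ)/def2-SVP in the gas phase, in electronic energy with zero-point energy, above the separated molecules. Enthalpy brings a barrier of 24.5 kcal/mol at ωB97M-V/def2-TZVP//B3LYP-D3(BJ)/def2-SVP in the gas phase, in enthalpy, above the separated molecules. Free energy brings a barrier of 40.0 kcal/mol at ωB97M-V/def2-TZVP//B3LYP-D3(BJ)/def2-SVP in the gas phase, in free energy (harmonic, 1 atm), above the separated molecules. Treat the low modes differently and you find a barrier of 40.5 kcal/mol at ωB97M-V/def2-TZVP//B3LYP-D3(BJ)/def2-SVP in the gas phase, in free energy (low modes after Grimme, 1 atm), above the separated molecules.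

The standard state of a free energy is the pressure or concentration at which each dissolved species is taken to stand. Change it and the harmonic treatment shows a barrier of 38.1 kcal/mol at ωB97M-V/def2-TZVP//B3LYP-D3(BJ)/def2-SVP in the gas phase, in free energy (harmonic, 1 M), above the separated molecules. The Grimme treatment shows a barrier of 38.6 kcal/mol at ωB97M-V/def2-TZVP//B3LYP-D3(BJ)/def2-SVP in the gas phase, in free energy (low modes after Grimme, 1 M), above the separated molecules.

What about the method? Level after level on the same structures (the saddle point and the minima on both sides, from B3LYP-D3(BJ)/def2-SVP), the barrier in electronic energy above the separated molecules in the gas phase reads 16.0 kcal/mol at B3LYP-D3(BJ)/def2-SVP, 21.1 kcal/mol at B3LYP-D3(BJ)/def2-TZVP, 20.9 kcal/mol at M06-2X/6-311+G(d,p), 19.3 kcal/mol at M06-2X/6-31G(d) and 23.1 kcal/mol at ωB97M-V/def2-TZVP. Set against the geometry's own level, in electronic energy in the gas phase, the change from B3LYP-D3(BJ)/def2-SVP to B3LYP-D3(BJ)/def2-TZVP//B3LYP-D3(BJ)/def2-SVP raises the barrier, counted from the separated molecules, by 5.1 kcal/mol. Now the first of the other functionals: in electronic energy in the gas phase, the change from B3LYP-D3(BJ)/def2-SVP to M06-2X/6-311+G(d,p)//B3LYP-D3(BJ)/def2-SVP raises the barrier, counted from the separated molecules, by 4.9 kcal/mol. With its small basis set, in electronic energy in the gas phase, the change from B3LYP-D3(BJ)/def2-SVP to M06-2X/6-31G(d)//B3LYP-D3(BJ)/def2-SVP raises the barrier, counted from the separated molecules, by 3.3 kcal/mol.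

Where does the step lead? The path ends with a reaction energy of -18.9 kcal/mol at ωB97M-V/def2-TZVP//B3LYP-D3(BJ)/def2-SVP in the gas phase, in electronic energy, between the minima at the two ends of the path. The geometry's own level shows a reaction energy of -17.5 kcal/mol at B3LYP-D3(BJ)/def2-SVP in the gas phase, in electronic energy, between the minima at the two ends of the path. The free molecules show a reaction energy of -29.4 kcal/mol at ωB97M-V/def2-TZVP//B3LYP-D3(BJ)/def2-SVP in the gas phase, in electronic energy, between the separate, relaxed molecules of the two sides. For the whole step, the blind forecast of -15.0 kcal/mol for the reaction energy in electronic energy between the separate, relaxed molecules of the two sides at ωB97M-V/def2-TZVP//B3LYP-D3(BJ)/def2-SVP in the gas phase came out 14.4 kcal/mol too high.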